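`[CH3:1][OH:8].COC[C:4](c1cccc(C(F)(F)F)c1)=[O:9]`

The bonds to be made are H1-C4 and H8-O9, and the bonds to be broken are H1-C1 and O8-H8, all four read from the reaction as drawn: `[CH3:1][OH:8].COC[C:4](c1cccc(C(F)(F)F)c1)=[O:9]>>[CH2:1]=[O:8].COC[C@@H:4](c1cccc(C(F)(F)F)c1)[OH:9]`. As drawn, from left to right, this step is an uncatalysed transfer of two hydrogens from an alcohol to a carbonyl group.

The alcohol on the left is methanol, `CO`, and the carbonyl compound beside it is the ketone `COCC(=O)c1cccc(C(F)(F)F)c1`. On the right stand formaldehyde, `C=O`, and the secondary alcohol `COC[C@H](O)c1cccc(C(F)(F)F)c1`.

Take methanol. C1 is its methyl carbon and bears O8, H1 and two further hydrogens that stay in place. O8 bears H8 and joins nothing else but C1. The two hydrogens that travel therefore start on neighbouring atoms of one molecule, H1 on carbon and H8 on oxygen. No group other than hydrogen stands on C1 or on O8.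

Now the ketone. C4 is its carbonyl carbon and O9 its carbonyl oxygen, and C4 carries no hydrogen as drawn. Beside O9, C4 bears two groups. One is a methoxymethyl group, joined through its methylene carbon, with the ether oxygen one atom beyond that carbon. The other is a benzene ring. This ring is six-membered and carries a trifluoromethyl group. That group stands meta to the ring carbon joined to C4. O9 bears nothing but C4.

The two hydrogens end on the ketone's carbonyl group: the former H1 on C4, where the new bond H1-C4 forms, and the former H8 on O9, where the new bond H8-O9 forms. H1-C1 breaks, and O8-H8 breaks. Two further bonds change in order and count in neither list: C1-O8 rises to a double bond, and C4-O9 drops to a single bond.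

On the right, C1 keeps its two remaining hydrogens and O8 has none, and these two atoms make up the carbonyl group of formaldehyde. C4 now bears four different groups: the former H1, the hydroxyl group of O9 and the former H8, the methoxymethyl group and the substituted benzene ring. The product is drawn with one defined configuration at C4. All six changes of bonding belong to the same step.

At B3LYP-D3(BJ)/def2-SVP in the gas phase: electronic energies, counted from the complex of the two partners; a bond's progress is the share made of its change in Wiberg bond order between the path's two ends. The step has a barrier of 32.5 kcal/mol and a reaction energy of +7.5 kcal/mol. At the saddle point H1-C4 measures 1.35 Å (bond order 0.44), H8-O9 measures 1.15 Å (bond order 0.48), H1-C1 measures 1.33 Å (bond order 0.47) and O8-H8 measures 1.24 Å (bond order 0.39). There the four forming and breaking bonds have come 53% of their way on the mean; in its class, 40 steps computed alike, the median is 51% and eight of ten lie between 47% and 54%: this step lies at the upper edge of that span, within a point of its end. Halved at the median of their reaction energies, +5.8 kcal/mol, these steps show a median of 50% at the saddle points of the less uphill half and of 53% in the other half: in this class the bonds have come less far at the saddle points of the less uphill steps; this step is of the more uphill half. Three classes computed alike, in the order of their median reaction energies, each with that median and with the median of how far the bonds have come at its saddle points: a Diels-Alder reaction with an alkyne as the dienophile, 78 steps: -54.9 kcal/mol, 29%; a [3,3]-sigmatropic rearrangement of an allylic cyanate or thiocyanate to an isocyanate or isothiocyanate, 162 steps: -29.8 kcal/mol, 38%; this step's class, 40 steps: +5.8 kcal/mol, 51%. Eight of ten or more of the steps of this step's class keep within 4 points of its median; allow for as much on a next step of the class; less far the less uphill that next step is.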